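The reaction `C[C:7]1(O)N[C:8]1(N[C:3](O)=[O:4])[OH:1]>>C[C:7]1(O)N[C:8](=[O:1])N[C:3]1(O)[OH:4]` makes C3-C7 and O4-H1 and breaks C7-C8 and O1-H1. A class here gathers steps in which the same bonds change; in this step a carbon-carbon bond forms, a hydrogen-oxygen bond forms, a carbon-carbon bond breaks, a hydrogen-oxygen bond breaks, a carbon-oxygen single bond becomes a double bond and a carbon-oxygen double bond becomes a single bond; its fellow members are steps that start from one molecule, from two public data sets, recomputed here. For the class it counts which bonds change and which of them share an atom, nothing else in the molecule; no member has more than 10 non-hydrogen atoms. Reactant and product are isomers. The reactant is built on a three-membered ring of C7, C8 and one nitrogen that carries a hydrogen. Neither ring carbon carries a hydrogen of its own. C7 bears a methyl group and a hydroxyl group. C8 bears three heteroatoms: the ring nitrogen, the hydroxyl oxygen O1 with its hydrogen H1, and an exocyclic nitrogen that carries one hydrogen and links C8 to C3. C3 is the carbon of a carbamic acid group, with a hydroxyl group and the double-bonded oxygen O4. Breaking C7-C8 opens the three-membered ring between its two carbons, and C7 takes C3 as its new carbon partner. H1 leaves O1 for O4. C8-O1 rises to a double bond, and C3-O4 drops to a single bond. At the saddle point the reacting atoms C7, C8, O1, H1, O4 and C3 form a ring of six atoms. The product is a five-membered ring of C7, C3, C8 and two nitrogens, closed by the new C3-C7 bond. In it C8 is a carbonyl carbon between the two nitrogens, and C3 bears two hydroxyl groups. Barriers from the minimum at the reactant end of the path, in electronic energy, in the gas phase, on geometries optimised at B3LYP-D3(BJ)/def2-SVP. This step's barrier is 68.9 kcal/mol at M06-2X/def2-TZVP and 68.8 kcal/mol at ωB97M-V/def2-TZVP: it moves by -0.1 kcal/mol. The class's own record, 178 steps computed alike: a median move of +0.4 kcal/mol, eight of ten from -0.5 kcal/mol to +2.2 kcal/mol: this step lies inside that span. In the median the class hardly moves, by +0.4 kcal/mol: what matters is the allowance; the barrier at ωB97M-V/def2-TZVP of a next step computed alike is estimated by its barrier at M06-2X/def2-TZVP with the class's median added, give or take 1.8 kcal/mol: it held in eight of ten or more of these steps. Left as it stands, this step's 68.9 kcal/mol at M06-2X/def2-TZVP lies 0.1 kcal/mol from its barrier at ωB97M-V/def2-TZVP; the sum with the median, 69.3 kcal/mol, is 0.5 kcal/mol off, within the allowance; here the barrier at M06-2X/def2-TZVP taken as it is lies nearer than the sum. This step is itself among the 178 steps counted.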